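In `F[C:4](=[CH2:5])[CH:8]=[O:1].C1C[CH:9]=[CH:7]1>>F[C:4]1=[CH:8][O:1][C@@H:9]2CC[C@@H:7]2[CH2:5]1` two bonds have to be made, C5-C7 and O1-C9, and no bond has to be broken outright. As drawn, from left to right, this step is a hetero-Diels-Alder reaction of a heterodiene with an alkene. The heterodiene is `[CH2:5]=[C:4](F)[CH:8]=[O:1]`, an unsaturated aldehyde whose four reacting atoms run in a chain from the oxygen O1 through the aldehyde carbon C8 and the carbon C4 to the methylene end C5. C8-O1 is the carbonyl double bond, C5-C4 is the carbon-carbon double bond, and C4-C8 is the single bond between them. C4 carries the fluorine, C8 carries one hydrogen, and C5 carries two hydrogens. The alkene is `[CH:9]1=[CH:7]CC1`, cyclobutene, a carbocycle of four atoms. Its double bond C7-C9 lies in the ring. Each of C7 and C9 carries one hydrogen and one methylene group of the ring, and these two methylene groups are bonded to each other. In the step, the methylene end C5 bonds to C7 and the oxygen O1 bonds to C9. C8-O1, C5-C4 and C7-C9 each drop to a single bond, and C4-C8 rises to a double bond. The transition state is endo, and at it the reacting atoms form a ring of six atoms. The product `F[C:4]1=[CH:8][O:1][C@@H:9]2CC[C@@H:7]2[CH2:5]1` contains a new six-membered ring with one oxygen, which shares C7-C9 with the four-membered ring. Fluorine stays on C4, now a carbon of the new double bond, and O1 is an ether oxygen linking C8 to C9. Geometries from B3LYP-D3(BJ)/def2-SVP; on them electronic energies in the gas phase, barriers from the separated molecules. The barrier of this step: 21.0 kcal/mol at M06-2X/def2-TZVP; 21.6 kcal/mol at ωB97M-V/def2-TZVP; the move, +0.6 kcal/mol. Of its class 153 steps are computed alike: for them that move has a median of +0.4 kcal/mol, and eight of ten lie between 0.0 kcal/mol and +0.8 kcal/mol: this step lies inside that span. A small median move, +0.4 kcal/mol: what counts on a next step of this class computed alike is the allowance, 0.4 kcal/mol around the barrier at M06-2X/def2-TZVP with the median added: it held in eight of ten or more of these steps. This step's own sum, 21.4 kcal/mol, misses its barrier at ωB97M-V/def2-TZVP by 0.2 kcal/mol: within the allowance; taken as it is, the barrier at M06-2X/def2-TZVP misses that at ωB97M-V/def2-TZVP by 0.6 kcal/mol; this step is one of the 153 steps counted.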